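`O=[C:7]=[C:8](F)F.Cl[C:5]#[CH:2]>>O=[C:7]1[C:8](F)(F)[C:5](Cl)=[CH:2]1`

`O=[C:7]=[C:8](F)F.FC(F)(F)[C:5]#[CH:2]>>O=[C:7]1[C:8](F)(F)[C:5](C(F)(F)F)=[CH:2]1`

The two reactions shown share their class: either one, taken from left to right as drawn, is a [2+2] cycloaddition of a ketene with an alkyne to a cyclobutenone.

Both the chloro member and the trifluoromethyl member have the same ketene on the left-hand side, with C7 bearing the oxygen and C8 bearing two fluorine atoms. In both, the second molecule on that side is a terminal alkyne whose C2 carries hydrogen and whose C5 carries the group that varies. On the right-hand side of each stands one molecule, a cyclobutenone whose ring is made up of C7, C8, C5 and C2. The right-hand side of both members has two bonds that the left-hand side lacks: C8-C5 forms between the fluorinated ketene carbon and the alkyne carbon bearing the group, and C7-C2 forms between the carbonyl carbon and the alkyne carbon bearing hydrogen. C8-C7, a double bond in the ketene, drops to a single bond in the ring. C2-C5, a triple bond in the alkyne, is drawn as a double bond in the ring. The one group that changes is the one on C5: a chlorine atom in the chloro member, and a trifluoromethyl group, attached through its carbon, in the trifluoromethyl member. On both sides of each reaction, this group sits directly on C5, an atom whose bonds change.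

The reaction energies compared come from the single level B3LYP-D3(BJ)/def2-SVP, for the gas phase; either member's reaction energy is a difference between the separate, relaxed molecules of the two sides: right-hand side less left-hand side; the structures of reactants and products were optimised once, at B3LYP-D3(BJ)/def2-SVP, and their harmonic frequencies come from that level too; which member has the lower, that is the more negative, reaction energy is said only for differences above 1.0 kcal/mol; each free energy is that of ideal gases at 1 atm and 298.15 K; two molecules end as one in both reactions: translation and rotation are given up for vibration, a loss of entropy that the free energy counts and the electronic energy does not. The chloro member's reaction energy in electronic energy amounts to -78.0 kcal/mol, the trifluoromethyl member's to -73.4 kcal/mol; the two differ by 4.6 kcal/mol, with the chloro member the lower. In free energy the chloro member shows a reaction energy of -62.4 kcal/mol, the trifluoromethyl member one of -57.5 kcal/mol: the chloro member is lower in reaction energy by 4.9 kcal/mol. Run the trifluoromethyl member's reaction forwards and the chloro member's backwards, on paper: the energy of that exchange is the trifluoromethyl member's reaction energy less the chloro member's. From electronic energy to free energy, +15.6 kcal/mol is the shift of the chloro member's reaction energy and +15.9 kcal/mol that of the trifluoromethyl member's; that takes the difference from +4.6 kcal/mol to +4.9 kcal/mol: a change of 0.3 kcal/mol. Within the class (83 counted pairs from 74 reactions), a reaction energy shifts by 15.9 kcal/mol in the median, a difference by 0.7 kcal/mol (sizes only); eight in ten differences change by 1.4 kcal/mol at most; a lower member can be named in electronic energy in 77 pairs: in free energy the same member is lower in 70, the other in none, and the call is too close in 7; this pair is one of the pairs counted for the class. For one more pair from the class, the difference in electronic energy is kept as the estimate in free energy, with 1.4 kcal/mol either way covering eight cases out of ten; the ranking is kept in 70 of 77 ranked pairs; one reaction energy alone shifts by 15.9 kcal/mol in the median, at least double the 0.7 kcal/mol of a difference; whether the harmonic treatment is right in itself, these counts do not say. The rule, applied to this pair, misses by 0.3 kcal/mol, within the 1.4 kcal/mol allowed; the chloro member stays the lower member, in electronic energy and in free energy.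

How often such an estimate holds was counted on some computed cases of the class; for further cases it may hold less often.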